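`CCC(=O)[C@:1]1(C)[CH:8]=[CH:7][CH2:4]1`

A methyl group and a propanoyl group share one ring carbon, C1, in the starting material of this reaction: `CCC(=O)[C@:1]1(C)[CH:8]=[CH:7][CH2:4]1>>CCC(=O)/[C:1](C)=[CH:8]\[CH:7]=[CH2:4]`. Going round the ring one meets C1, C8, C7 and C4, so the ring has four members and the starting material is a cyclobutene. C8 and C7 are the two alkene carbons, each with one hydrogen. C4 is a methylene carbon that closes the ring back onto C1. C1 therefore has four carbon neighbours: the methyl carbon, the carbonyl carbon, C8 and C4. The neighbour on the alkene side is C8, and the neighbour on the saturated side is C4. The carbonyl group is attached directly to C1, which is one end of the ring bond that goes.

Now read across the arrow. The product has no ring: it is an open chain running C1, C8, C7, C4, with the methyl and propanoyl groups still on C1. The atom count is the same on both sides and no reagent appears, so this is the isomerisation of one molecule. C1-C4 breaks. C1-C8 rises to a double bond, C7-C4 rises to a double bond, and C8-C7 drops to a single bond. The ring double bond has thus been traded for a diene, with C4 as its methylene end and C1 as the end that bears both groups. Nothing in the propanoyl group changes its bonds as drawn. At the saddle point between these two structures, the carbonyl group is s-trans to the forming C1-C8 double bond. How high is the pass for this ring opening?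

No structure was relaxed in a solvent: each number there rests on single points at the gas-phase geometries and is set against the gas phase; energies are electronic, at B3LYP-D3(BJ)/def2-SVP, the barrier counted from the minimum at the reactant end of the path; 0.5 kcal/mol or less counts as about the same. The calculation puts this ring opening at a barrier of 27.1 kcal/mol in the gas phase. With the conductor-like model, acetonitrile lowers the barrier by 1.0 kcal/mol; toluene lowers it by 0.5 kcal/mol: the second counts as about the same as in the gas phase. With SMD, acetonitrile lowers the barrier by 0.2 kcal/mol; toluene raises it by 0.1 kcal/mol: both count as about the same as in the gas phase. For acetonitrile SMD leaves the barrier 0.8 kcal/mol above the conductor-like model's, the larger of the two gaps between the models. Charges are IAO charges. The labelled atoms are the four ring carbons as drawn, C1 with its two groups, C8 and C7 of the ring double bond, and the methylene carbon C4; C1-C4 breaks, C1-C8 rises to a double bond, C7-C4 rises to a double bond, and C8-C7 drops to a single bond. Signs aside, the labelled atoms bear about as much charge at the transition state as at the reactant end of the path. In every 100 steps computed alike whose labelled atoms bear about as much charge, signs aside, at the transition state, acetonitrile in the conductor-like model lowers the barrier in 55, raises it in 12 and leaves it about the same in 33: this step belongs to the 55 with the lower barrier; in SMD acetonitrile leaves this step's barrier about the same.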